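`FC(F)(F)c1ccc([N:7]=[N+:3]=[N-:6])cc1.N#C[C:9]#[CH:5]`

The bonds to be made are N7-C9 and N6-C5, and the reaction as drawn is `FC(F)(F)c1ccc([N:7]=[N+:3]=[N-:6])cc1.N#C[C:9]#[CH:5]>>N#C[c:9]1[n:7](-c2ccc(C(F)(F)F)cc2)[n:3][n:6][cH:5]1`.

The step drawn here, read from left to right, is a 1,3-dipolar cycloaddition of an azide to an alkyne.

Which atoms of the azide take part? In `FC(F)(F)c1ccc([N:7]=[N+:3]=[N-:6])cc1`, N7 is the nitrogen bonded to the benzene ring, N3 is the central nitrogen with the formal positive charge, and N6 is the terminal nitrogen with the formal negative charge. The benzene ring also carries a trifluoromethyl group, para to N7.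

Which atoms of the alkyne take part? In `N#C[C:9]#[CH:5]`, a triple bond joins C5 and C9. C5 bears a hydrogen, and C9 bears the cyano group.

Which end of the azide meets which end of the alkyne? The two ends of the alkyne are unlike, and so are the two ends of the azide. As drawn, the nitrogen with the aryl group meets the carbon with the cyano group, and the terminal nitrogen meets the carbon with the hydrogen.

What is new in the product? Two bonds form and none breaks, and they close a five-membered triazole ring in `N#C[c:9]1[cH:5][n:6][n:3][n:7]1-c1ccc(C(F)(F)F)cc1`, made up of N7, N3, N6, C5 and C9. The azide's N3-N6 and the alkyne's C9-C5 are ring bonds there. The aryl group on N7 and the cyano group on C9 stand on neighbouring ring atoms.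

Electronic energies in the gas phase, barriers from the complex of the two partners; both levels on geometries from B3LYP-D3(BJ)/def2-SVP.

This step's barrier is 24.1 kcal/mol at M06-2X/def2-TZVP and 22.2 kcal/mol at ωB97M-V/def2-TZVP: it moves by -1.9 kcal/mol. Over 34 steps of the class, computed alike, that change has a median of -2.3 kcal/mol; its middle eight tenths run from -2.7 kcal/mol to -1.9 kcal/mol: this step lies at the upper edge of that span. An estimate for a next step of the class computed alike: its barrier at M06-2X/def2-TZVP and the class's median on top, 0.4 kcal/mol either way, for the barrier at ωB97M-V/def2-TZVP; eight of ten or more of the counted steps bear that out. If nothing is added, this step's barrier at M06-2X/def2-TZVP is 1.9 kcal/mol off the one at ωB97M-V/def2-TZVP; with the median added the sum reads 21.8 kcal/mol and misses by 0.4 kcal/mol: within the allowance. The 34 steps counted include this step.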